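How high is the barrier when an aromatic amide turns about its carbon-nitrogen bond? The origin of both geometries and energies is OrbMol v2, a neural network potential. Time to go through the drawings, reading each moving part and its neighbours before touching any energy. The step, each time, is a rotation about the bond from carbon to nitrogen of an N-aryl amide.

First up is `C[O:3]c1nccc[c:7]1[C:5](=[O:1])[NH:2][c:4]1cc(-c2ccc(Br)cc2)[nH]n1`, compound P. Carbonyl carbon C5 is bonded to O1, to N2 and to C7 of a pyridine ring, and the ring carbon next to C7 carries a methoxy group through O3. N2 holds H2 and C4 of a pyrazole ring, and that pyrazole has a bromophenyl group at its far end. C4 and H2 of compound P trade places: C4 is on the side of O1 in the first minimum, H2 in the second minimum. C7-C5 of compound P turns as well on the way. N2-C4 of compound P turns as well on the way.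

Next I have `Cc1cc(C)n(Cc2cc[c:9]([C:8]([NH:10][c:11]3cc(F)cc(F)c3)=[O:12])s2)n1`, compound Q. Here carbonyl carbon C8 sits on C9 of a thiophene ring, with the ring sulfur directly beside C9. The opposite end of that thiophene carries a methylene link to a dimethylpyrazole. N10 holds H10 and C11 of a difluorophenyl ring. In the first minimum C11 of compound Q stands on the side of O12, and in the second minimum H10 does. A turn about C9-C8 of compound Q comes with the motion. A turn about N10-C11 of compound Q comes with the motion.

The last drawing is `COc1cc2ncnc(Nc3ccc(F)c(Cl)c3)c2c[c:17]1[NH:14][C:18]([C@@H:15]1[C@@H](C)OC(=O)[NH:16]1)=[O:19]`, compound R. In this amide the nitrogen N14 sits on C17 of a quinazoline, with a methoxy group on the neighbouring ring carbon and a chlorofluorophenyl amino group at the far side of the ring system. Carbonyl carbon C18 is bonded to O19 and to C15 of a methyl-bearing cyclic carbamate, and N16 of that ring is bonded to C15. C17 and H14 of compound R trade places: C17 is on the side of O19 in the first minimum, H14 in the second minimum. A turn about C17-N14 of compound R comes with the motion. A turn about C18-C15 of compound R comes with the motion.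

How do the barriers rank across this set? Counting starts at the first minimum, with gas-phase electronic energy. Top of my list stands a barrier of 12.1 kcal/mol for compound Q. A single starting conformer stands behind each barrier. C8-N10 of compound Q goes from 1.37 Å in the first minimum to 1.45 Å in the transition structure and to 1.38 Å in the second minimum. The second minimum of compound Q sits 3.5 kcal/mol above the first. The potential mimics ωB97M-V with def2-TZVPD. After that I note a saddle point 17.4 kcal/mol above the start for compound R. C18-N14 of compound R is 1.35 Å in the first minimum, 1.44 Å at the saddle and 1.37 Å in the second minimum. The distance H14···N16 of compound R goes from 2.2 Å in the first minimum to 3.7 Å in the transition structure and to 3.9 Å in the second minimum. The second minimum of compound R sits 1.7 kcal/mol above the first. A single saddle point was computed for each molecule, and more may exist. The final entry is a climb of 23.2 kcal/mol to the saddle point for compound P. In the first minimum C5-N2 of compound P is 1.36 Å, at the saddle point 1.44 Å, in the second minimum 1.37 Å. The distance H2···O3 of compound P is 1.9 Å in the first minimum, 3.5 Å at the saddle point and 3.8 Å in the second minimum. These are different molecules, so a gap in barrier need not come from the axis alone. The step of compound P ends 6.9 kcal/mol above its start. The barriers rise in the order compound Q, compound R, compound P.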